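Which groups sit on or next to the reacting atoms in `COC(=O)[C:6]1=[C:10](OC(C)=O)[C@H:3]2[CH:4]=[CH:5][C@@H:2]1[CH2:7][CH2:1]2>>COC(=O)[c:6]1[c:10](OC(C)=O)[cH:3][cH:4][cH:5][cH:2]1.[CH2:7]=[CH2:1]`?

The step drawn here, read from left to right, is a retro-Diels-Alder loss of an alkene from a bicyclooctadiene to an arene.

The atoms that lose a bond are C3, C1, C2 and C7, and they carry only hydrogen and ring carbons. C3 and C2 are the bridgeheads, with one hydrogen each; C1 and C7 are methylene carbons. The substituents stand one atom away. C10, bonded to C3, bears an acetoxy group through its oxygen, and C6, bonded to C2, bears a methyl ester group through its carbonyl carbon.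

How is the bicycle built? Three two-carbon bridges join C2 and C3: the C10-C6 double bond with both substituents, the C5-C4 double bond with hydrogens alone, and the saturated link C7-C1.

Which bonds break? Two of them, C3-C1 and C2-C7, the bonds that tie the saturated bridge to the bridgeheads. C7-C1 rises to a double bond. Those two carbons make up the ethene `C=C`.

What becomes of the remaining atoms? C6, C10, C3, C4, C5 and C2 form the six-membered ring of the arene `COC(=O)[c:6]1[cH:2][cH:5][cH:4][cH:3][c:10]1OC(C)=O`. The bonds C3-C10, C3-C4, C6-C2 and C2-C5 are drawn single in the reactant, and C10-C6 and C5-C4 are drawn double there; all six are ring bonds of the arene. C3 and C2 are drawn as stereocentres in the reactant, and the arene has none. One molecule gives two.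

Nothing was optimised in a solvent model: the gas-phase geometries are kept, and the energy in such a model is computed on them as they are; the level is B3LYP-D3(BJ)/def2-SVP throughout, and the kind of energy is electronic; every barrier is taken from the reactant at its lowest located minimum. From the gas phase to a conductor-like polarizable continuum model of acetonitrile this step's barrier goes from 28.7 kcal/mol to 28.5 kcal/mol; that makes a shift of -0.2 kcal/mol. Among the steps counted for the class, 158 in all, eight of ten shifts lie from -1.2 kcal/mol to -0.1 kcal/mol, around a median of -0.7 kcal/mol; this step, itself counted, lies within that span. For a further step that belongs to this class, the barrier in the conductor-like model of acetonitrile is estimated as the one in the gas phase less 0.7 kcal/mol, plus or minus 0.6 kcal/mol, the farthest that the span runs from its median; that margin is on the change of medium alone; at 0.6 kcal/mol the margin is over half of the median's 0.7 kcal/mol: the rule says which way the barrier shifts rather than how far. On the present step 28.7 kcal/mol less 0.7 kcal/mol comes out at 28.0 kcal/mol; the barrier computed in the conductor-like model of acetonitrile is 28.5 kcal/mol, a distance of 0.5 kcal/mol, inside the margin; with nothing taken off the gap would be 0.2 kcal/mol: on this step the rule does worse than leaving the barrier as it is.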